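I begin with what the forecaster had in front of it. It could see the structures, the bonds that change, the level and the medium. It could see no number of the calculation. I will read the same drawing now.

The step as drawn is `Clc1cccc([S@@:3]([S:5][CH3:2])=[O:9])c1>>[CH2:2]=[S:5].Clc1cccc([S:3][OH:9])c1`.

As drawn, from left to right, this step is a syn elimination of a thiosulfinate over five centres, giving a thiocarbonyl compound and a sulfenic acid.

I read the left side atom by atom. S3 carries three partners: the aryl ring with its chlorine, O9 and S5. S5 links S3 to the methyl carbon C2. H2 is one of the hydrogens on C2. Now the right side. The small fragment is `[CH2:2]=[S:5]`, and the other fragment is `[OH:9][S:3]c1cccc(Cl)c1`. H2 has left C2 and sits on O9. So H2-C2 breaks and H2-O9 forms. S5-S3 breaks as well, C2-S5 rises to a double bond, and S3-O9 drops to a single bond. S3 keeps the aryl ring and O9. That settles the bookkeeping, and I commit to it.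

Now the forecaster's reasoning, in short. It reasoned that the S5-S3 bond was weak and long, so breaking it should cost little. The forecaster argued that the sulfinyl oxygen was basic and well positioned. The forecaster thought that the chlorine on the ring would matter little to a neutral cyclic hydrogen transfer. It judged that the carbon-hydrogen bond on the methyl group was not acidic and that the new pi bond to sulfur would be weak. It concluded with a single figure for the barrier. For the geometry, the forecaster reasoned that H2 would sit a bit closer to oxygen than to carbon if the bond being made were the stronger one. It expected H2 to stand roughly midway between the two. The forecaster guessed a length for H2-C2 and a length for H2-O9. It concluded that the transition state would be central.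

Now I turn to the calculation, and I take the geometry before any energy. It locates a saddle point with a single imaginary frequency of 1229i cm-1. What moves in that mode? H2-C2 makes up 52% of the stretching of the three forming and breaking bonds in the imaginary mode. H2-O9 makes up 48% of the stretching of the three forming and breaking bonds in the imaginary mode. S5-S3 makes up 0% of the stretching of the three forming and breaking bonds in the imaginary mode.

Next I follow the hydrogen away from carbon. The methyl group opens with H2-C2 measuring 1.10 Å at the reactant end of the path. The saddle point has H2-C2 measuring 1.41 Å at the transition state. The forecast of 1.38 Å for H2-C2 was 0.03 Å too short, which counts as a hit.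

The oxygen side comes next, with H2-O9 measuring 0.99 Å at the product end of the path. At the transition state the optimised structure has H2-O9 measuring 1.20 Å at the transition state. The forecast of 1.22 Å for H2-O9 was 0.02 Å too long, which counts as a hit.

That leaves the sulfur-sulfur link. I note S5-S3 measuring 2.21 Å at the reactant end of the path. Across the saddle point I note S5-S3 measuring 2.60 Å at the transition state.

How far has each bond come? The bond orders are of Wiberg's kind, in the IAO basis and the charges are IAO charges, at B3LYP-D3(BJ)/def2-SVP. At the transition state I read a bond order of 0.48 for H2-O9 at the transition state, a bond order of 0.41 for H2-C2 and a bond order of 0.39 for S5-S3. The bond order of H2-C2 at the transition state, 0.41, and that of S5-S3, 0.39, are about the same. Another bond shows a bond order of 1.42 for C2-S5 at the transition state. H2-O9 has made 58% of its change in bond order. H2-C2 has made 60% of its change in bond order. S5-S3 has made 56% of its change in bond order. On average the three forming and breaking bonds stand at 58% of their change in bond order.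

The blind forecast that the transition state would be central holds: this is a central transition state. At the transition state, H2-O9, H2-C2 and S5-S3 are about equally far along, with a synchronicity of 0.98 at the transition state. The path has a single stage. Along the path H2-C2 and H2-O9 change together.

Charges are worth one look, each atom at both points. The sulfinyl oxygen has -0.81 e on O9 at the reactant end of the path and -0.64 e on O9 at the transition state. Its sulfur has 0.97 e on S3 at the reactant end of the path and 0.70 e on S3 at the transition state. The migrating hydrogen has 0.16 e on H2 at the reactant end of the path and 0.25 e on H2 at the transition state.

One question is left: how high? What follows is electronic energy at ωB97X-D/def2-TZVP on geometries from B3LYP-D3(BJ)/def2-SVP in the gas phase, with each barrier counted from the minimum at the reactant end of the path, wherever nothing else is named. I take the two ends of the path before the saddle point. The calculation arrives at a reaction energy that comes to 24.3 kcal/mol between the minima at the two ends of the path, in electronic energy at ωB97X-D/def2-TZVP//B3LYP-D3(BJ)/def2-SVP in the gas phase. For the step itself it gives a 30.4 kcal/mol barrier above the minimum at the reactant end of the path, in electronic energy at ωB97X-D/def2-TZVP//B3LYP-D3(BJ)/def2-SVP in the gas phase. The blind forecast of 28.0 kcal/mol for the barrier in electronic energy above the minimum at the reactant end of the path at ωB97X-D/def2-TZVP//B3LYP-D3(BJ)/def2-SVP in the gas phase was 2.4 kcal/mol too low.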